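The labels on this reaction name the bonds to be made and broken: `FC(F)(F)[C:4]1=[CH:9][C@H:2]2CC[C@@H:8]1[C:7]2=[O:6]>>[O+:6]#[C-:7].FC(F)(F)[C:4]1=[CH:8]CC[CH:2]=[CH:9]1`. As drawn, from left to right, this step is a cheletropic loss of carbon monoxide from a cyclic ketone to a diene. Two bonds break, C2-C7 and C8-C7, and no bond forms between atoms that were unconnected. The other changes are changes of order along links already drawn: C2-C9 rises to a double bond, C4-C8 rises to a double bond, C9-C4 drops to a single bond, and C7-O6 rises to a triple bond. The reactant `[O:6]=[C:7]1[C@H:8]2CC[C@@H:2]1[CH:9]=[C:4]2C(F)(F)F` is a bridged bicyclic ketone. C2 and C8 are its bridgehead carbons, and three bridges join them. One bridge is the carbonyl carbon C7 alone, with O6 double-bonded to it. A second is the alkene pair C9 and C4, with C9 attached to C2 and C4 attached to C8. The third is a pair of methylene groups, which carry no labels and take part in none of the bond changes. The alkene bridge and the methylene bridge make a six-membered ring with C2 and C8, and C7 spans that ring. C2 and C8 each bear one hydrogen, and both are stereocentres as drawn. C9 bears one hydrogen, while C4 bears the trifluoromethyl group. That group makes the two bridgeheads different as drawn: C8 is attached to the substituted carbon C4, and C2 to C9. The six-membered ring stays as the diene `FC(F)(F)[C:4]1=[CH:8]CC[CH:2]=[CH:9]1`, with C2 and C8 as its two ends, each an alkene carbon with one hydrogen, neither of them a stereocentre now, and with the trifluoromethyl group on the inner carbon C4. C7 and O6 leave as carbon monoxide, `[C-]#[O+]`. The geometries come from B3LYP-D3(BJ)/def2-SVP; the barriers, electronic energies in the gas phase, count from the reactant at its lowest located minimum. This step's barrier reads 33.5 kcal/mol at B3LYP-D3(BJ)/def2-SVP and 30.6 kcal/mol at B3LYP-D3(BJ)/def2-TZVP, a move by -2.9 kcal/mol. Its class, 378 steps computed alike, has a median of -3.5 kcal/mol for that change, with eight of ten from -4.0 kcal/mol to -2.7 kcal/mol: this step lies inside that span. What to allow for on a next step of this class computed alike: 0.8 kcal/mol around the barrier at B3LYP-D3(BJ)/def2-SVP with the class's median added, as in eight of ten or more of these steps. For this step the sum is 30.0 kcal/mol and the barrier at B3LYP-D3(BJ)/def2-TZVP 30.6 kcal/mol: 0.6 kcal/mol apart, within the allowance.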